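Question: for the step `C[C@@H]1[C@@H:3]2C=CC[C@H:5]12>>C[C@@H]1[C-:3]=C[CH+]C[CH2:5]1`, how high is the barrier, what do the changing bonds look like at the transition state, and where along the path does the saddle point lie?

The forecaster thought of a carbene on seeing the product `C[C@@H]1[C-:3]=C[CH+]C[CH2:5]1`. In the forecaster's view the negative charge drawn on C3 and the positive charge drawn two atoms away should be one way of writing a divalent carbon next to a double bond. The forecaster reasoned that the step should then be the reverse of a carbene insertion into a carbon-hydrogen bond.

What the drawn structures show is this. In the reactant `C[C@@H]1[C@@H:3]2C=CC[C@H:5]12` a three-membered ring is fused to a five-membered ring, and C3 and C5 are the two atoms that both rings share. C5-C3 breaks, which opens both rings into one six-membered ring. C3-H3 breaks and C5-H3 forms, so H3 moves from one end of the opening bond to the other. The three reacting atoms C3, C5 and H3 make up a ring of three atoms at the transition state. The methyl group stands on the third carbon of the small ring, outside this triad.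

On the energy, the forecaster argued that such an insertion should run almost without a barrier in the reverse sense. The forward barrier was therefore expected to lie only slightly above the reaction energy. The forecaster held that the reaction energy should be large, since a ring bond would be given up and a divalent carbon of high energy would be created. It reasoned that opening the small ring would give back only a part of that cost, and that the neighbouring double bond would stabilize the carbene somewhat.

On the geometry, the forecaster concluded that the transition state should look like the product. It expected C5-C3 to be stretched beyond any bonding distance. It expected H3 to sit almost at its final distance from C5.

Now the calculation. It finds that the path runs in one stage. In the reactant it gives C5-C3 measuring 1.53 Å at the reactant end of the path and C3-H3 measuring 1.09 Å. The saddle point shows 1.21 Å for C5-H3 and 1.48 Å for C3-H3 and 1.90 Å for C5-C3 at the transition state. For reference, the calculation gives C5-H3 measuring 1.10 Å at the product end of the path.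

How far the bonds have changed is a matter of bond orders, and here the charges are IAO charges and the bond orders are of Wiberg's kind, in the IAO basis. The calculation gives C5-H3 with a bond order of 0.60 at the transition state, C3-H3 with a bond order of 0.31 and C5-C3 with a bond order of 0.42. By this count the three forming and breaking bonds have made 63% of their change in bond order on average. The charges in the triad come out as -0.20 e on C3, -0.17 e on C5 and 0.20 e on H3.

For the energies a convention is needed: unless something else is named, an energy here is an electronic energy at B3LYP-D3(BJ)/def2-SVP in the gas phase, and a barrier is counted from the minimum at the reactant end of the path. The calculation gives a 69.5 kcal/mol barrier in electronic energy above the minimum at the reactant end of the path at B3LYP-D3(BJ)/def2-SVP in the gas phase. For the whole step it gives a reaction energy of 56.8 kcal/mol in electronic energy between the minima at the two ends of the path at B3LYP-D3(BJ)/def2-SVP in the gas phase. At this level the barrier lies further above the reaction energy than the forecaster expected. With the other two functionals, the same saddle point gives a barrier in electronic energy above the minimum at the reactant end of the path in the gas phase of 70.7 kcal/mol at M06-2X/def2-TZVP, 68.3 kcal/mol at ωB97M-V/def2-TZVP and 69.5 kcal/mol at B3LYP-D3(BJ)/def2-SVP.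

The verdicts follow, item by item. On the barrier: the blind forecast of 72.0 kcal/mol for the barrier in electronic energy above the minimum at the reactant end of the path at B3LYP-D3(BJ)/def2-SVP in the gas phase came out 2.5 kcal/mol too high. On the place of the saddle point: the blind forecast that the transition state would be late holds: the saddle point is late. On the new bond to hydrogen: the blind forecast of 1.22 Å for C5-H3 at the transition state came out 0.01 Å too long, which counts as a hit. On the opening ring bond: the forecast of 2.35 Å for C5-C3 came out 0.45 Å too long.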